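Which bonds change in this step, and what sits at the atoms that react?

Start with the drawing, which holds every reacting heavy atom under its label: `[BH3-:6][NH3+:5].Fc1ccccc1[N:9]=[CH2:7]>>[BH2:6][NH2:5].Fc1ccccc1[NH:9][CH3:7]`. As drawn, from left to right, this step is a transfer of two hydrogens from an amine borane to an imine. On the left, the amine borane `[BH3-:6][NH3+:5]` is a pair of bonded atoms, N5 and B6. N5 carries a formal positive charge and three hydrogens, one of them H5. B6 carries a formal negative charge and three hydrogens, one of them H6. Beside it stands the imine `[CH2:7]=[N:9]c1ccccc1F`. Its C7 is a methylene end, doubly bonded to N9. N9 bears no hydrogen, and its other bond goes to a benzene ring. The ring carbon next to that point of attachment carries a fluorine atom.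

On the right stand two neutral molecules. One is aminoborane, `[BH2:6][NH2:5]`, in which B6 and N5 each hold two hydrogens and neither atom has a formal charge. The other is the amine `[CH3:7][NH:9]c1ccccc1F`, in which N9 bears the former H5 and C7 is a methyl group with the former H6 as its third hydrogen. H5-N9 and H6-C7 are the new bonds. H5-N5 and B6-H6 are gone, and C7-N9 drops to a single bond.

All energies are electronic energies in the gas phase; reaction energies are differences between the separate, relaxed molecules of the two sides; only the level of the energy changes: the geometries are those of B3LYP-D3(BJ)/def2-SVP. From M06-2X/def2-TZVP to ωB97M-V/def2-TZVP this step's reaction energy goes from -38.4 kcal/mol to -37.0 kcal/mol; that is a shift of +1.4 kcal/mol. Over 127 counted steps of this class, the median shift is +1.2 kcal/mol, with eight of ten between +0.8 kcal/mol and +1.6 kcal/mol; among those counted, this step lies inside that span. For a further step of this class, its reaction energy at M06-2X/def2-TZVP plus 1.2 kcal/mol stands for the one at ωB97M-V/def2-TZVP; the margin is 0.4 kcal/mol (how far the span above reaches from its median); the margin is on the shift between the two levels alone, not on how accurate either level is. For this step the rule yields -38.4 kcal/mol plus 1.2 kcal/mol, that is -37.2 kcal/mol, against -37.0 kcal/mol at ωB97M-V/def2-TZVP, 0.2 kcal/mol away, inside the margin.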